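Which bonds change in the step `FC(F)(F)c1ccc([C:5]#[CH:7])cc1.Cl[B:8](Cl)[Cl:9]>>FC(F)(F)c1ccc(/[C:5](=[CH:7]/[B:8](Cl)Cl)[Cl:9])cc1`, and what does the calculation say of its barrier and of the barrier of a next step of its class?

C7-B8 and C5-Cl9 have to be made, and B8-Cl9 has to be broken. As drawn, from left to right, this step is a haloboration of an alkyne, boron and the halogen adding to one side over four centres.

The alkyne, `[CH:7]#[C:5]c1ccc(C(F)(F)F)cc1`, is a terminal alkyne on a benzene ring, and a trifluoromethyl group stands para to it on that six-membered ring. C5 is the alkyne carbon bonded to the ring and carries no hydrogen. C7 is the outer alkyne carbon and carries one hydrogen. These two carbons share a triple bond, C7-C5. The partner, `Cl[B:8](Cl)[Cl:9]`, is boron trichloride: B8 carries three chlorine atoms, and Cl9 is one of them.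

B8 goes to C7, the carbon with the hydrogen, and Cl9 passes from B8 to C5, the carbon with the ring. In the product, `FC(F)(F)c1ccc(/[C:5]([Cl:9])=[CH:7]/[B:8](Cl)Cl)cc1`, C7-C5 is drawn as a double bond. C7 now bears the hydrogen and B8 with its two remaining chlorine atoms, and C5 bears the ring and Cl9. B8 and Cl9 stand cis across the new double bond, and the ring stands trans to B8.

Barriers from the separated molecules, in electronic energy, in the gas phase, on geometries optimised at B3LYP-D3(BJ)/def2-SVP. From B3LYP-D3(BJ)/def2-SVP to ωB97M-V/def2-TZVP this step's barrier goes from 9.2 kcal/mol to 13.7 kcal/mol: by +4.5 kcal/mol. Of its class 53 steps are computed alike: for them that move has a median of +4.2 kcal/mol, and eight of ten lie between +2.6 kcal/mol and +4.9 kcal/mol: this step lies inside that span. The barrier at ωB97M-V/def2-TZVP of a next step computed alike is estimated by its barrier at B3LYP-D3(BJ)/def2-SVP with the class's median added, give or take 1.6 kcal/mol: of the steps counted, eight of ten or more bear that out. If nothing is added, this step's barrier at B3LYP-D3(BJ)/def2-SVP is 4.5 kcal/mol off the one at ωB97M-V/def2-TZVP; the class's median added gives a sum of 13.4 kcal/mol, 0.3 kcal/mol away: within the allowance. This step is itself among the 53 steps counted.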